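The structures already fix the cast. In `CC[C:8](C)=[N+:7]=[N-:2]` the terminal carbon C8 of the diazo group carries a methyl and an ethyl group, N7 stands next to it, and the terminal nitrogen N2 closes the chain. In `[CH:4]#[C:1]CO` the triple bond joins C1, which bears the hydroxymethyl group, to C4, which bears a hydrogen.

Two orientations are open to this pair, and each closes a ring of five atoms through two new bonds. On the substituted carbon at carbon path, C8-C1 forms and N2-C4 forms, as in `CC[C:8](C)=[N+:7]=[N-:2].OC[C:1]#[CH:4]>>CC[C@@:8]1(C)[N:7]=[N:2][CH:4]=[C:1]1CO`, and the product is `CC[C@@:8]1(C)[N:7]=[N:2][CH:4]=[C:1]1CO`, with C1 and its hydroxymethyl group bonded to C8. On the substituted carbon at nitrogen path, C8-C4 forms and N2-C1 forms, as in `CC[C:8](C)=[N+:7]=[N-:2].OC[C:1]#[CH:4]>>CC[C@:8]1(C)[N:7]=[N:2][C:1](CO)=[CH:4]1`, and the product is `CC[C@@:8]1(C)[CH:4]=[C:1](CO)[N:2]=[N:7]1`, with C1 and its hydroxymethyl group bonded to N2. In both products C8-N7 drops to a single bond, and the triple bond of the alkyne has become a double bond.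

From the structures alone one would expect C8 to be the nucleophilic end of the diazo group, with its two alkyl groups pushing density onto it. N2 should be the less reactive end. The forecaster reasoned that the hydroxymethyl group would act as a weak, alkyl-like substituent. It thought that the unoccupied orbital of the alkyne should have its larger coefficient on C4, the open terminus. The rival pairing would bring C8 up to C1 and would force two substituted termini to meet. The forecaster argued that this meeting would add a penalty to the orbital preference. The forecaster expected that the substituted carbon at nitrogen path would have the lower barrier, and that the other path would lie above it by a gap of definite size.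

From here on, energies are given in electronic energy at ωB97M-V/def2-TZVP//B3LYP-D3(BJ)/def2-SVP in the gas phase, unless something else is named, and a barrier is counted from the separated molecules. As to the order of the two paths, the blind forecast that the substituted carbon at nitrogen path would have the lower barrier holds: the barrier in electronic energy above the separated molecules at ωB97M-V/def2-TZVP//B3LYP-D3(BJ)/def2-SVP in the gas phase on the substituted carbon at carbon path, 10.8 kcal/mol, is higher than that on the substituted carbon at nitrogen path, 8.9 kcal/mol. The blind forecast of 3.0 kcal/mol for the gap by which the substituted carbon at nitrogen path would lie below the other, both barriers taken in electronic energy above the separated molecules at ωB97M-V/def2-TZVP//B3LYP-D3(BJ)/def2-SVP in the gas phase, came out 1.1 kcal/mol too large, which counts as a hit. The substituted carbon at nitrogen path is favoured over the substituted carbon at carbon path, of the paths computed. In the calculation, the barrier in electronic energy above the separated molecules at ωB97M-V/def2-TZVP//B3LYP-D3(BJ)/def2-SVP in the gas phase of the substituted carbon at carbon path lies 1.9 kcal/mol above that of the substituted carbon at nitrogen path. For comparison, the barrier in electronic energy above the separated molecules at B3LYP-D3(BJ)/def2-SVP in the gas phase on the substituted carbon at carbon path, 7.9 kcal/mol, is higher than that on the substituted carbon at nitrogen path, 5.0 kcal/mol.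

On the product side the calculation comes to a reaction energy of -62.3 kcal/mol in electronic energy between the separate, relaxed molecules of the two sides at ωB97M-V/def2-TZVP//B3LYP-D3(BJ)/def2-SVP in the gas phase on the substituted carbon at nitrogen path. The rival orientation shows a reaction energy of -61.3 kcal/mol in electronic energy between the separate, relaxed molecules of the two sides at ωB97M-V/def2-TZVP//B3LYP-D3(BJ)/def2-SVP in the gas phase on the substituted carbon at carbon path.

What do the two transition states look like? Here, by bond order is meant the Wiberg bond order in the IAO basis, by charge the IAO charge, at B3LYP-D3(BJ)/def2-SVP. In each the reacting atoms form a ring of five, and the transition state is early in both paths. Along the first of the new pairs of bonds, C8-C4 has made 30% of its change in bond order at the transition state of the substituted carbon at nitrogen path, and N2-C1 has made 20% of its change in bond order. The rival structure has its own pair: C8-C1 has made 27% of its change in bond order at the transition state of the substituted carbon at carbon path, and N2-C4 has made 23% of its change in bond order. Read as a whole, at the transition state of the substituted carbon at carbon path, C8-C1 and N2-C4 are about equally far along.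

Next come the charges on the reacting atoms. At the diazo end, the charge on C8 at the transition state of the substituted carbon at carbon path, 0.02 e, is more negative than that at the transition state of the substituted carbon at nitrogen path, 0.05 e. The alkyne carbons on the substituted carbon at nitrogen path carry a charge of -0.25 e on C4 at the transition state of the substituted carbon at nitrogen path and a charge of -0.08 e on C1. Those on the substituted carbon at carbon path carry a charge of -0.25 e on C4 at the transition state of the substituted carbon at carbon path and a charge of -0.10 e on C1. At the terminal nitrogen, the charge on N2 at the transition state of the substituted carbon at nitrogen path, -0.15 e, is more negative than that at the transition state of the substituted carbon at carbon path, -0.10 e. Does the charge on N2 at the transition state go along with the barrier here? In this pair the lower barrier in electronic energy above the separated molecules at ωB97M-V/def2-TZVP//B3LYP-D3(BJ)/def2-SVP in the gas phase goes with the more negative charge on N2 at the transition state.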